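`c1ccc([C:5]#[N+:4][S-:1])cc1.c1cncc(C[C:3]#[CH:6])c1>>c1ccc(-[c:5]2[n:4][s:1][cH:6][c:3]2Cc2cccnc2)cc1`

`c1ccc([C:5]#[N+:4][S-:1])cc1.COC(=O)CC[C:3]#[CH:6]>>COC(=O)CC[c:3]1[c:5](-c2ccccc2)[n:4][s:1][cH:6]1`

Each of the two reactions drawn here, read from left to right, is a 1,3-dipolar cycloaddition of a nitrile sulfide to an alkyne.

One change separates the two reactions, and it lies in the alkyne: the group hanging from the methylene carbon on C3. The 3-pyridyl member has a 3-pyridyl ring there. The (methoxycarbonyl)methyl member has a second methylene there, carrying a methyl ester. The methylene carbon attached to C3 is common to both, and it stands next to a reacting atom. The changed group hangs from that carbon, with none of its atoms bonded to a reacting atom.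

Everything else is shared. The nitrile sulfide is the same molecule in both members: a phenyl ring on C5, C5 triple-bonded to N4, and N4 bonded to S1, with a formal plus on N4 and a formal minus on S1. In the alkyne, C3 is triple-bonded to C6, and C6 is the terminal carbon with its hydrogen.

Two bonds form: C5-C3 and S1-C6. No bond breaks. C5-N4 and C3-C6 both remain, each drawn triple on the left and as a ring bond on the right.

Each product is an isothiazole, a five-membered ring. Going round it: S1, N4, C5, C3, C6. The phenyl ring stays on C5, the hydrogen stays on C6, and the methylene with its group stays on C3.

At 1.0 kcal/mol or less a gap counts as too close to call; the kind of energy and the level stay the same throughout: electronic energy, at B3LYP-D3(BJ)/def2-SVP; either member's barrier starts from the separated molecules; the geometries come from the gas phase for both media.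

In the gas phase, the 3-pyridyl member has a barrier of 4.4 kcal/mol and the (methoxycarbonyl)methyl member one of 7.3 kcal/mol; the gap is 2.9 kcal/mol, and the lower barrier is the 3-pyridyl member's.

The 3-pyridyl member comes to a barrier of 6.0 kcal/mol in a conductor-like polarizable continuum model of toluene, the (methoxycarbonyl)methyl member to one of 8.7 kcal/mol; the 3-pyridyl member's is the lower by 2.7 kcal/mol.

The barriers move by +1.6 kcal/mol for the 3-pyridyl member and by +1.4 kcal/mol for the (methoxycarbonyl)methyl member between the gas phase and the conductor-like model of toluene; the gap between the two, counted as the (methoxycarbonyl)methyl member's barrier less the 3-pyridyl member's, changes from +2.9 kcal/mol to +2.7 kcal/mol, by 0.2 kcal/mol.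

With 343 pairs of 273 reactions of this class counted, barriers move by 1.2 kcal/mol in the median, gaps by 0.1 kcal/mol, each taken without its sign; in eight of ten pairs the gap moves by 0.3 kcal/mol at most; counted over the 116 pairs whose gap is called in the gas phase: the same order in the conductor-like model of toluene in 105, the other order in none, too close to call in 11; this pair is among those counted.

Turning to a further pair of the class, take the gap in the gas phase as the estimate of the gap in the conductor-like model of toluene, usually to within 0.3 kcal/mol; a barrier by itself moves by 1.2 kcal/mol in the median, at least twice as far as a gap (0.1 kcal/mol); these numbers leave aside how near the continuum model comes to the truth.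

Worked on this pair: a move of 0.2 kcal/mol, within the allowance of 0.3 kcal/mol; the 3-pyridyl member has the lower barrier in the gas phase and in the conductor-like model of toluene alike: the order holds.

How often such an estimate holds was counted on some computed cases of the class; for further cases it may hold less often.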